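In the ketene `CO[C:2](C)=[C:1]=O`, C2 carries a methoxy group and a methyl group and is doubly bonded to C1, which is doubly bonded to its own oxygen. In the aldehyde `COC(=O)[CH:4]=[O:5]`, C4 carries a hydrogen and a methyl ester group and is doubly bonded to O5. Bonds C2-C4 and C1-O5 form, and C2-C1 and C4-O5 each drop to a single bond. The product `COC(=O)[C@@H]1OC(=O)[C@@]1(C)OC` contains a four-membered lactone ring. In the saddle point discussed here, the ester carbonyl group is s-trans to the reacting C4-O5 double bond.

The forecaster pictured O5 pushing electron density into C1 and C2 then attacking C4. It thought that the methoxy group on C2 and the ester group next to C4 would suit this polarisation. The forecaster expected the ring closure to cost energy, because the four-centre arrangement would be twisted and the separated charge would have nothing to solvate it. It also expected the step to run downhill overall. The forecaster reasoned that two pi bonds would be traded for two sigma bonds and that the four-membered ring and the quaternary C2 would take back part of the gain.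

Barriers are counted from the separated molecules; unless something else is named they are given in electronic energy, in the gas phase, at ωB97M-V/def2-TZVP//B3LYP-D3(BJ)/def2-SVP. For this saddle point the calculation finds a barrier in electronic energy above the separated molecules at ωB97M-V/def2-TZVP//B3LYP-D3(BJ)/def2-SVP in the gas phase that comes to 12.9 kcal/mol. As for the height of the climb, the blind forecast of 24.0 kcal/mol for the barrier in electronic energy above the separated molecules at ωB97M-V/def2-TZVP//B3LYP-D3(BJ)/def2-SVP in the gas phase lies 11.1 kcal/mol over the calculated value.

The first correction is vibrational, and the same saddle point has a barrier in electronic energy with zero-point energy above the separated molecules at ωB97M-V/def2-TZVP//B3LYP-D3(BJ)/def2-SVP in the gas phase that comes to 14.5 kcal/mol. The thermal correction leads to a barrier in enthalpy above the separated molecules at ωB97M-V/def2-TZVP//B3LYP-D3(BJ)/def2-SVP in the gas phase that comes to 13.7 kcal/mol.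

The free energy of activation is the difference in Gibbs free energy between the saddle point and the separated molecules in their chosen standard state. For this step the calculation arrives at a barrier in free energy (harmonic, 1 atm) above the separated molecules at ωB97M-V/def2-TZVP//B3LYP-D3(BJ)/def2-SVP in the gas phase that comes to 27.7 kcal/mol. Going from electronic energy to free energy (harmonic, 1 atm) at B3LYP-D3(BJ)/def2-SVP in the gas phase raises the barrier, counted from the separated molecules, by 14.8 kcal/mol. A different treatment of the soft vibrations brings a barrier in free energy (low modes after Grimme, 1 atm) above the separated molecules at ωB97M-V/def2-TZVP//B3LYP-D3(BJ)/def2-SVP in the gas phase that comes to 28.4 kcal/mol. The remaining choice is the standard state, where the calculation has a barrier in free energy (harmonic, 1 M) above the separated molecules at ωB97M-V/def2-TZVP//B3LYP-D3(BJ)/def2-SVP in the gas phase that comes to 25.8 kcal/mol. Both choices applied at once yield a barrier in free energy (low modes after Grimme, 1 M) above the separated molecules at ωB97M-V/def2-TZVP//B3LYP-D3(BJ)/def2-SVP in the gas phase that comes to 26.6 kcal/mol.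

The other end of the step is the product, and the calculation places it at a reaction energy of -48.2 kcal/mol in electronic energy between the separate, relaxed molecules of the two sides at ωB97M-V/def2-TZVP//B3LYP-D3(BJ)/def2-SVP in the gas phase. The blind forecast of -26.0 kcal/mol for the reaction energy in electronic energy between the separate, relaxed molecules of the two sides at ωB97M-V/def2-TZVP//B3LYP-D3(BJ)/def2-SVP in the gas phase lies 22.2 kcal/mol over the calculated value.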